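`CC(C)[N:4]=[N+:3]=[N-:8].N#C[C:1]#[C:6]C#N`

Two new bonds have to be made here, N4-C1 and N8-C6, and the drawing marks none for breaking. Written out, the job is `CC(C)[N:4]=[N+:3]=[N-:8].N#C[C:1]#[C:6]C#N>>CC(C)[n:4]1[n:3][n:8][c:6](C#N)[c:1]1C#N`. The step drawn here, read from left to right, is a 1,3-dipolar cycloaddition of an azide to an alkyne.

Take the two starting materials in turn. On the left stands the azide `CC(C)[N:4]=[N+:3]=[N-:8]`: a chain of three nitrogens, N4, N3 and N8, with the isopropyl group on N4, a formal positive charge on N3 and a formal negative charge on N8. Next to it stands the alkyne `N#C[C:1]#[C:6]C#N`, with a triple bond between C1 and C6 and a cyano group on each of those two carbons. So the two ends of the nitrogen chain have to reach the two ends of the triple bond: N4 goes to C1, and N8 goes to C6.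

The product as drawn holds a five-membered ring of three nitrogens and two carbons, with the isopropyl group on one ring nitrogen and a cyano group on each ring carbon. C1 and C6 stay joined to each other inside that ring, and N3 stays between N4 and N8. Both cyano groups come through as drawn.

A drawing leaves the energy of this step open, along with the distances between the reacting atoms on the way. For what comes next, unless something else is named, barriers are counted from the complex of the two partners and given in electronic energy, in the gas phase, at B3LYP-D3(BJ)/def2-SVP. Likewise, charges are IAO charges and bond orders are Wiberg bond orders in the IAO basis. The path runs in one stage.

The two pairs to watch are N4 with C1 and N8 with C6: at 2% of the stretch of the path in which the bonds change, the electronic energy at B3LYP-D3(BJ)/def2-SVP in the gas phase is 8.7 kcal/mol above the complex of the two partners, with N4-C1 at 2.40 Å (bond order 0.09), N8-C6 at 2.64 Å (0.06).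

Where does the transition state lie? The transition state is reached at 35% of the stretch of the path in which the bonds change. How high does the climb go? The calculation puts it at a 15.4 kcal/mol barrier at B3LYP-D3(BJ)/def2-SVP in the gas phase, in electronic energy, above the complex of the two partners. Beside that barrier stands a 17.0 kcal/mol barrier at ωB97M-V/def2-TZVP//B3LYP-D3(BJ)/def2-SVP in the gas phase, in electronic energy, above the complex of the two partners. How far have the two forming bonds come at this transition state? At the transition state the two forming bonds stand, on average, at 22% of their change in bond order; under 40% counts as early and over 60% as late, so it is early; the per cent of the stretch measures something else, the place on the way.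

N4-C1 and N8-C6 are again the bonds to check: at 35% of the stretch of the path in which the bonds change, the electronic energy at B3LYP-D3(BJ)/def2-SVP in the gas phase is 15.4 kcal/mol above the complex of the two partners, with N4-C1 at 2.07 Å (bond order 0.32), N8-C6 at 2.25 Å (0.26). The point at 35% of that stretch is not the path's end: its energy stands 80.9 kcal/mol above the minimum at the product end of the path. The step as a whole carries a -65.5 kcal/mol reaction energy at B3LYP-D3(BJ)/def2-SVP in the gas phase, in electronic energy, between the minima at the two ends of the path.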